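In the diene `[CH2:1]=[CH:4][C:8](=[CH2:6])C#N` the cyano group sits on C8, an inner carbon of the four-carbon chain; C8 carries the methylene end C6 and is joined to C4, which carries the other methylene end, C1. In the partner `[CH2:7]=[CH:9]C(=O)C(F)(F)F` the trifluoroacetyl group sits on C9, and C7 is an unsubstituted methylene carbon. The labelled equation is `N#C[C:8]([CH:4]=[CH2:1])=[CH2:6].O=C(C(F)(F)F)[CH:9]=[CH2:7]>>N#C[C:8]1=[CH:4][CH2:1][C@H:9](C(=O)C(F)(F)F)[CH2:7][CH2:6]1`.

Read from these structures, two bonds form: C1-C9 is a new bond, and C6-C7 is a new bond. C1-C4 drops to a single bond, C8-C6 drops to a single bond, C9-C7 drops to a single bond, and C4-C8 rises to a double bond. The product `N#CC1=CC[C@H](C(=O)C(F)(F)F)CC1` is a cyclohexene in which the carbon bearing the cyano group and the carbon bearing the ketone stand across the ring from each other. At the saddle point the reacting atoms form a ring of six atoms, with the diene s-cis and the approach endo. The stationary points were optimised with B3LYP-D3(BJ)/def2-SVP; every other level treated below is a single point on those structures.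

What remains open is a matter of numbers. How high is the barrier at the level of the geometries? What do the other two levels give for the same saddle point, and what for the reaction energy? A convention is needed at this stage: unless something else is named, an energy here is an electronic energy at B3LYP-D3(BJ)/def2-SVP in the gas phase, and a barrier is counted from the separated molecules.

For the barrier, on the geometries optimised at B3LYP-D3(BJ)/def2-SVP, the saddle point's and those of the minima on both sides, the barrier in electronic energy above the separated molecules in the gas phase comes to 5.0 kcal/mol at B3LYP-D3(BJ)/def2-SVP, 14.9 kcal/mol at B3LYP/def2-SVP and 8.2 kcal/mol at M06-2X/6-31G(d).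

The reaction energies are a separate matter. The geometry's own level yields a -48.3 kcal/mol reaction energy in electronic energy between the separate, relaxed molecules of the two sides at B3LYP-D3(BJ)/def2-SVP in the gas phase. The second treatment returns a -41.3 kcal/mol reaction energy in electronic energy between the separate, relaxed molecules of the two sides at B3LYP/def2-SVP//B3LYP-D3(BJ)/def2-SVP in the gas phase. The third treatment assigns the step a -53.3 kcal/mol reaction energy in electronic energy between the separate, relaxed molecules of the two sides at M06-2X/6-31G(d)//B3LYP-D3(BJ)/def2-SVP in the gas phase.

There remain the differences in the barrier, taken in the same sequence of levels. Set against B3LYP-D3(BJ)/def2-SVP, B3LYP/def2-SVP//B3LYP-D3(BJ)/def2-SVP raises the barrier, counted from the separated molecules, by 9.9 kcal/mol, both in electronic energy in the gas phase. Set against B3LYP-D3(BJ)/def2-SVP, M06-2X/6-31G(d)//B3LYP-D3(BJ)/def2-SVP raises the barrier, counted from the separated molecules, by 3.2 kcal/mol, both in electronic energy in the gas phase.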